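Question: for the rearrangement `O=[C:9]1[N:6]=[CH:5][C:7](=[O:2])N[CH2:1]1>>O=[C:9]=[N:6][CH:5]1[O:2][C:7]12N[CH2:1]2`, how did a forecast made from the structures alone compare with the calculation, in barrier height, in the lengths of the two forming bonds and in the position of the transition state?

The forecaster could see the reactant `O=C1CNC(=O)C=N1`, the product `O=C=NC1OC12CN2`, the list of bonds that change, the method and the medium. It saw no energy, no distance and no bond order.

The drawn structures say this much. The reactant is a ring of six atoms. C1 is a methylene carbon bonded to the carbonyl carbon C9 and to the ring nitrogen that bears a hydrogen. C9 is bonded to N6, N6 is doubly bonded to C5, and C5 is bonded to C7, whose carbonyl oxygen is O2. In the product C1-C9 is broken, and C9 is left with its oxygen and N6 as an isocyanate group hanging on C5. C1-C7 forms, so a three-membered ring of C1, C7 and the nitrogen closes. C5-O2 forms, so a second three-membered ring of C5, O2 and C7 closes. C7 belongs to both small rings as the spiro carbon. C5-N6 drops to a single bond, C7-O2 drops to a single bond, and N6-C9 rises to a double bond.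

The forecaster reasoned that the partners of each new bond must bend sharply inward while the six-membered ring opens. It reasoned that two small rings sharing one saturated carbon should be costly to build. The forecaster thought that the stabilization of both carbonyl groups by their neighbouring nitrogens would be destroyed, and that the isocyanate would give back only part of it, but was mistaken to treat the two carbonyls alike: only the one at C7 has amide resonance, since the lone pair of N6 lies in the ring plane. It reasoned that C5 would lose its double bond as well. The forecaster concluded that the product should lie high above the reactant, that the barrier should therefore be very high, and that the saddle point should look like the product. The forecaster argued that both new bonds would have to be under way before the breaking bond had let go, since otherwise nothing would compensate for the lost conjugation. The forecaster held that no substituent would help to stabilize charge or radical character at the saddle point. From this it expected a late transition state, and it guessed that the new carbon-oxygen bond would be somewhat shorter there than the new carbon-carbon bond.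

Now the geometry. The reacting atoms form a ring of six atoms at the saddle point, where the calculation gives C1-C7 at 1.67 Å and C5-O2 at 2.02 Å and C1-C9 at 2.32 Å at the transition state. The end of the path has a C1-C7 distance of 1.46 Å at the product end of the path and a C5-O2 distance of 1.45 Å. The motion across the saddle point has a single imaginary frequency of 594i cm-1.

For the extent of bond change a convention is needed: the charges are IAO charges and the bond orders are of Wiberg's kind, in the IAO basis, at B3LYP-D3(BJ)/def2-SVP. The calculation finds that C1-C9 has covered 77% of the way to its product bond order at the transition state, that C1-C7 has covered 63% of the way to its product bond order, and that C5-O2 has covered 39% of the way to its product bond order. As an average, the three forming and breaking bonds have made 60% of their change in bond order on average. On the course of the reaction, along the path the bonds change in one stage.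

For the energies, energies are given in electronic energy at ωB97M-V/def2-TZVP//B3LYP-D3(BJ)/def2-SVP in the gas phase, unless something else is named, and a barrier is counted from the minimum at the reactant end of the path. The calculation finds that the same saddle point gives a barrier in electronic energy above the minimum at the reactant end of the path in the gas phase of 87.7 kcal/mol at B3LYP-D3(BJ)/def2-SVP, 88.0 kcal/mol at M06-2X/def2-TZVP and 88.0 kcal/mol at ωB97M-V/def2-TZVP. The product side is given by a reaction energy of 52.0 kcal/mol in electronic energy between the minima at the two ends of the path at ωB97M-V/def2-TZVP//B3LYP-D3(BJ)/def2-SVP in the gas phase.

The verdicts go item by item. On the height: the blind forecast of 72.0 kcal/mol for the barrier in electronic energy above the minimum at the reactant end of the path at ωB97M-V/def2-TZVP//B3LYP-D3(BJ)/def2-SVP in the gas phase came out 16.0 kcal/mol too low. On the new carbon-carbon bond: the blind forecast of 1.95 Å for C1-C7 at the transition state came out 0.28 Å too long. On the new carbon-oxygen bond: the forecast of 1.85 Å for C5-O2 came out 0.17 Å too short. On the place of the saddle point along the path: the blind forecast that the transition state would be late does not hold: the saddle point is central.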